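`CC(=O)OC[C:8](=[CH2:6])[CH2:3][S@@+:9](C)[CH2-:7]>>CC(=O)OC[C:8]([CH2:6][CH2:7][S:9]C)=[CH2:3]`

`CC(C)C[C:8](=[CH2:6])[CH2:3][S@@+:9](C)[CH2-:7]>>CC(C)C[C:8]([CH2:6][CH2:7][S:9]C)=[CH2:3]`

The two reactions drawn here belong to one class: read from left to right, each is a [2,3]-sigmatropic rearrangement of an allylic sulfonium or ammonium ylide.

The acetoxymethyl member and the isobutyl member share one reacting core. In each reactant, the sulfur S9 carries a formal positive charge and three carbon substituents: a methyl group, the carbanionic methylene C7 with its formal negative charge, and the allylic methylene C3. C3 is joined to C8, and C8 is double-bonded to the terminal methylene C6. In both reactions a new bond C6-C7 forms and C3-S9 breaks. In the same step C8-C3 rises to a double bond and C6-C8 drops to a single bond. The reacting atoms C7, S9, C3, C8 and C6 form a ring of five atoms at the transition state. The one group that is changed stands on C8: in the acetoxymethyl member it is an acetoxymethyl group, where a methylene links C8 to the ester oxygen of an acetate, and in the isobutyl member it is an isobutyl group, a branched saturated chain. C8 is the middle atom of the allyl unit, directly bonded to C3 and C6, and it is an end of neither C6-C7 nor C3-S9. Each product is a neutral sulfide: S9 holds its methyl group and C7, C7 is joined to C6, and C8 bears its member's group beside the terminal methylene C3.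

The zero of both barriers is the reactant at its lowest located minimum; which barrier is the lower is said only for gaps over 1.0 kcal/mol; all barriers here are electronic energies from one level, B3LYP-D3(BJ)/def2-SVP; the geometries come from the gas phase for both media. In the gas phase the barrier is 1.6 kcal/mol for the acetoxymethyl member and 2.0 kcal/mol for the isobutyl member; the gap, 0.4 kcal/mol, is too close to call. The acetoxymethyl member comes to a barrier of 1.7 kcal/mol in a conductor-like polarizable continuum model of acetonitrile, the isobutyl member to one of 2.9 kcal/mol; between the two lies a gap of 1.2 kcal/mol, the acetoxymethyl member being the lower. With the change of medium the acetoxymethyl member's barrier moves by +0.1 kcal/mol and the isobutyl member's by +0.9 kcal/mol; the isobutyl member's barrier less the acetoxymethyl member's makes a gap of +0.4 kcal/mol before the change and of +1.2 kcal/mol after, a move of 0.8 kcal/mol. Over 30 counted pairs, made of 38 reactions of this class, a gap moves by 0.8 kcal/mol in the median where a barrier moves by 0.9 kcal/mol (sizes alone), and by 1.8 kcal/mol or less in eight pairs of ten; 15 of the pairs have a gap that is called in the gas phase: in the conductor-like model of acetonitrile the order is kept in 10 of these, turned round in none and too close to call in 5; the class's count takes in this pair too. If a further pair of this class is in question, the gap in the gas phase carries over to the conductor-like model of acetonitrile as it is, within 1.8 kcal/mol in eight cases of ten; a single barrier moves further, though by less than twice as much: 0.9 kcal/mol in the median against 0.8 kcal/mol; the 1.8 kcal/mol comes from the spread of the gaps' moves and says nothing of the error of the continuum model. The gap of this pair moves by 0.8 kcal/mol, which lies within the 1.8 kcal/mol that covers eight cases of ten; the order of the two is too close to call in the gas phase and called in the conductor-like model of acetonitrile, with the acetoxymethyl member the lower.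

How often such an estimate holds was counted on some computed cases of the class; for further cases it may hold less often.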